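`CCOC1=[CH:2][C@@H:9]2[N:4]=[N:5][C@@:6]1(C)[N:10]=[N:8]2`

Two bonds have to be broken here, C6-N10 and N8-C9, in the reaction as drawn: `CCOC1=[CH:2][C@@H:9]2[N:4]=[N:5][C@@:6]1(C)[N:10]=[N:8]2>>CCOc1[c:6](C)[n:5][n:4][cH:9][cH:2]1.[N:8]#[N:10]`. As drawn, from left to right, this step is a retro-Diels-Alder loss of dinitrogen from the bicyclic adduct of an azine and an alkyne. And what has to be made? Every bond on the product side joins atoms that are already joined on the left, and what is new there is the bonding between them. What stands on the left? One bicyclic molecule with two bridgehead carbons, C6 and C9, linked by three bridges of two atoms each. One bridge is N4 and N5, joined by a double bond. A second is N8 and N10, also joined by a double bond. The third is C2 and the carbon that bears the ethoxy group, again joined by a double bond. What sits at the reacting atoms? C6 carries a methyl group and C9 a hydrogen. What stands on the right? Two molecules. N8 and N10 leave as dinitrogen, and N10-N8 rises to a triple bond. C6 is left with N5, the ethoxy-bearing carbon and the methyl group as neighbours, C9 with N4, C2 and its hydrogen. The six remaining bridge and bridgehead atoms form one six-membered ring, a pyridazine, with N4 and N5 side by side. A reaction energy is the difference between the separate, relaxed molecules of the two sides; both levels are run on one set of geometries, from B3LYP-D3(BJ)/def2-SVP; electronic energies in the gas phase are used throughout. This step's reaction energy reads -67.0 kcal/mol at B3LYP/def2-SVP and -62.1 kcal/mol at B3LYP-D3(BJ)/def2-SVP: the reaction energy shifts by +4.9 kcal/mol. Within the class, over 44 counted steps, the median shift is +5.1 kcal/mol and eight of ten fall between +5.0 kcal/mol and +5.3 kcal/mol; this step, one of those counted, lies under that span. Given a further step of the class, add 5.1 kcal/mol to its reaction energy at B3LYP/def2-SVP to estimate the one at B3LYP-D3(BJ)/def2-SVP, usually to within 0.2 kcal/mol, as far as that span reaches from the median; what the margin covers is the shift's spread among the counted steps, not the error of either level. On this step: -67.0 kcal/mol plus 5.1 kcal/mol gives -61.9 kcal/mol; the value computed at B3LYP-D3(BJ)/def2-SVP is -62.1 kcal/mol; 0.2 kcal/mol apart, inside the margin; since the margin is the span's longer side, a step beyond the end nearer the median can still lie inside it.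

How often such an estimate holds was counted on some computed cases of the class; for further cases it may hold less often.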